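In `C/[N:3]=[C:1](\C)[CH-:7][N+:2]#[C:9]C1CC1>>C[n:3]1[c:1](C)[cH:7][n:2][c:9]1C1CC1`, the bond to make is C9-N3, and no bond breaks outright. The step drawn here, read from left to right, is a ring closure of a C-imidoyl nitrile ylide to an imidazole.

Now the reactant, atom by atom. Its backbone is an open chain of five heavy atoms: N3, C1, C7, N2, C9. N3 carries a methyl group and has a double bond to C1. C1 carries another methyl group and has a single bond to C7. C7 holds the formal minus charge and one hydrogen, and a single bond joins it to N2. N2 holds the formal plus charge and has a triple bond to C9. C9 carries the cyclopropyl group, a three-membered ring of carbons joined to C9 by a single bond. The molecule is neutral overall, with its two formal charges on the neighbouring atoms C7 and N2.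

The ends of that chain are N3 and C9, so joining them closes a ring. Three bonds already present change order in the same step. C7-C1 rises to a double bond. C1-N3 drops to a single bond. C9-N2 drops from a triple to a double bond. No hydrogen moves and no atom is lost, so reactant and product are isomers. The cyclopropyl group has no bond on the list of changes.

What is new in the product is a five-membered ring, closed by C9-N3, with no formal charges left. N3 now bears the methyl group and two ring bonds to carbon, and C9 now stands between N2 and N3 with the cyclopropyl group still on it.

In this class one molecule passes through the saddle point; level, geometries and harmonic frequencies: B3LYP-D3(BJ)/def2-SVP; an ideal gas, 298.15 K, 1 atm; barriers count from the reactant at its lowest located minimum. From electronic to Gibbs free energy a barrier adds three changes: zero-point energy, thermal enthalpy, and entropy times minus the temperature. This reaction's barrier: 2.3 kcal/mol in electronic energy, 2.8 kcal/mol in free energy; the correction is +0.5 kcal/mol. One molecule keeps its translation and nearly all its rotation: the entropy term alone comes to +1.2 kcal/mol. Over 43 counted reactions of the class: a median of +0.7 kcal/mol, +0.2 kcal/mol to +1.1 kcal/mol for four in five; here it lies inside that range. Adding 0.7 kcal/mol to the electronic barrier of each of these reactions gave the one in free energy to within 0.5 kcal/mol in at least four cases in five: the margin to keep. For this reaction the sum is 3.0 kcal/mol, the computed barrier 2.8 kcal/mol: a gap of 0.2 kcal/mol, inside the margin.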